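`C[N+:3](C)([O-:1])[CH2:8][CH:9]1CCCC1`

Which of the bonds H9-O1, H9-C9 and C8-N3 has to be made and which has to be broken in `C[N+:3](C)([O-:1])[CH2:8][CH:9]1CCCC1>>C[N:3](C)[OH:1].C1CC[C:9](=[CH2:8])C1`? The step drawn here, read from left to right, is a Cope elimination.

H9-O1 is the one new bond on the product side. H9-C9 and C8-N3 are gone: H9 passes from C9 to O1, and N3 parts from C8. C9-C8 rises to a double bond.

What is the molecule on the left? It is an amine oxide, `C[N+:3](C)([O-:1])[CH2:8][CH:9]1CCCC1`. N3 is bonded to two methyl groups, to O1 and to the methylene carbon C8, and the drawing gives N3 a formal positive charge and O1 a formal negative charge.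

What stands at the two reacting carbons? C8 bears two hydrogens, and C9 is bonded to H9, C8 and two ring carbons. The ring has five members, all of them carbon.

What stands on the right? Two separate neutral molecules. One is dimethylhydroxylamine, `C[N:3](C)[OH:1]`, in which N3 is bonded to O1 and O1 to the former H9, with a formal charge on neither atom. The other is methylenecyclopentane, `[CH2:8]=[C:9]1CCCC1`, with C9 as the ring end of the double bond and C8 as its methylene end.

By reaction energy is meant the difference between the separate, relaxed molecules of the two sides; the two levels differ in how the energy is computed, not in the structures: the geometries are those of B3LYP-D3(BJ)/def2-SVP; the comparison is of electronic energies in the gas phase. For this step the calculation gives a reaction energy of -3.8 kcal/mol at B3LYP/def2-SVP and of 3.4 kcal/mol at B3LYP-D3(BJ)/def2-SVP: the reaction energy shifts by +7.2 kcal/mol; the two levels give the reaction energy opposite signs. Within the class, over 61 counted steps, the median shift is +8.2 kcal/mol, with eight of ten between +6.5 kcal/mol and +10.3 kcal/mol; among those counted, this step lies inside that span. For a further step of this class, the estimate of the reaction energy at B3LYP-D3(BJ)/def2-SVP is the value at B3LYP/def2-SVP plus 8.2 kcal/mol; 2.1 kcal/mol is the margin (how far that span reaches from its median); it is the shift's spread that the margin measures: how near either level comes to the true value is another matter. Applied to this step, the rule turns -3.8 kcal/mol into 4.4 kcal/mol (plus 8.2 kcal/mol); at B3LYP-D3(BJ)/def2-SVP the calculation gives 3.4 kcal/mol; the difference, 1.0 kcal/mol, is inside the margin.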